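Which bonds have to be made and broken between the labelled atoms in `N#C[C:9](/[CH:6]=[CH:3]\[CH:5]=[CH2:8])=[CH2:4]>>N#C[C:9]1=[CH:6][CH:3]=[CH:5][CH2:8][CH2:4]1`?

As drawn, from left to right, this step is a 6 pi electrocyclic ring closure. One new sigma bond has to be made, C8-C4, between the two methylene ends of the chain. No bond has to be broken outright. The other five changes are changes of bond order along the chain.

What is the reactant? It is an open chain of six carbons, read from C4 through C9, C6, C3 and C5 to C8. Three double bonds stand in it, C9-C4, C3-C6 and C8-C5, and the single bonds C6-C9 and C5-C3 lie between them. The inner double bond, C3-C6, is drawn with C9 and C5 on the same side of it. The molecule carries no formal charge.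

What sits on these six carbons? C4 and C8 each bear two hydrogens. C6, C3 and C5 each bear one hydrogen. C9 bears no hydrogen and carries the cyano group, the one substituent on the chain.

How does each bond of the chain change? C9-C4 drops to a single bond. C3-C6 drops to a single bond. C8-C5 drops to a single bond. C6-C9 rises to a double bond. C5-C3 rises to a double bond.

What is new in the product? It is a cyclohexadiene: a six-membered ring of carbon, closed by C8-C4, with all six chain carbons in the ring and the cyano group outside it on C9. C4 and C8 are now neighbouring ring methylene groups.

Both barriers are electronic energies in the gas phase, counted from the reactant at its lowest located minimum, on geometries from B3LYP-D3(BJ)/def2-SVP. From B3LYP-D3(BJ)/def2-SVP to ωB97M-V/def2-TZVP this step's barrier goes from 24.6 kcal/mol to 26.6 kcal/mol: by +2.0 kcal/mol. The class's own record, 171 steps computed alike: a median move of +1.8 kcal/mol, eight of ten from +1.0 kcal/mol to +3.1 kcal/mol: this step lies inside that span. What to allow for on a next step of this class computed alike: 1.3 kcal/mol around the barrier at B3LYP-D3(BJ)/def2-SVP with the class's median added, as in eight of ten or more of these steps. On this step itself 24.6 kcal/mol with the median added gives 26.4 kcal/mol, 0.2 kcal/mol from the 26.6 kcal/mol at ωB97M-V/def2-TZVP: within that allowance.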